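`C[CH:1](C)[S:9][S@@:6](c1ccccc1Cl)=[O:2]`

Five atoms form the ring in which the bonds change at the saddle point: C1, S9, S6, O2 and H1. They belong to this step: `C[CH:1](C)[S:9][S@@:6](c1ccccc1Cl)=[O:2]>>C[C:1](C)=[S:9].Clc1ccccc1[S:6][OH:2]`. What can the drawing alone tell? The H1-C1 bond breaks, the H1-O2 bond forms and S9-S6 breaks. C1-S9 rises to a double bond, and S6-O2 drops to a single bond. One molecule stands on the left, and two stand on the right. The step drawn here, read from left to right, is a syn elimination of a thiosulfinate over five centres, giving a thiocarbonyl compound and a sulfenic acid.

The drawing carries no energy, and a careful reader asks where each energy comes from. Which structures stand behind the numbers? The saddle point and the minima on both sides were optimised at B3LYP-D3(BJ)/def2-SVP; every other level here is a single point on those geometries. Three questions remain open. What does each change of level do to the barrier? What barrier belongs to each level? And what reaction energy belongs to each? The convention comes ahead of the numbers: unless something else is named, an energy here is an electronic energy at B3LYP-D3(BJ)/def2-SVP in the gas phase and a barrier is counted from the reactant at its lowest located minimum.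

Take the shifts at the start, one level at a time. What does a single point at ωB97X-D/6-311+G(d,p) do to the barrier of this step? In electronic energy in the gas phase, the change from B3LYP-D3(BJ)/def2-SVP to ωB97X-D/6-311+G(d,p)//B3LYP-D3(BJ)/def2-SVP raises the barrier, counted from the reactant at its lowest located minimum, by 6.5 kcal/mol. And a single point at ωB97X-D/def2-TZVP? In electronic energy in the gas phase, the change from B3LYP-D3(BJ)/def2-SVP to ωB97X-D/def2-TZVP//B3LYP-D3(BJ)/def2-SVP raises the barrier, counted from the reactant at its lowest located minimum, by 12.1 kcal/mol.

A shift still leaves open the barrier itself, and the sceptic wants each one by name. The calculation arrives at a 16.4 kcal/mol barrier in electronic energy above the reactant at its lowest located minimum at B3LYP-D3(BJ)/def2-SVP in the gas phase. The next single point assigns the step a 22.9 kcal/mol barrier in electronic energy above the reactant at its lowest located minimum at ωB97X-D/6-311+G(d,p)//B3LYP-D3(BJ)/def2-SVP in the gas phase. The remaining one gives it a 28.5 kcal/mol barrier in electronic energy above the reactant at its lowest located minimum at ωB97X-D/def2-TZVP//B3LYP-D3(BJ)/def2-SVP in the gas phase.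

One thing is still unasked: what separates the two ends of the step, `CC(C)S[S@](=O)c1ccccc1Cl` on one side and `CC(C)=S` with `OSc1ccccc1Cl` on the other? The optimised structures come with a reaction energy that comes to 10.5 kcal/mol in electronic energy between the separate, relaxed molecules of the two sides at B3LYP-D3(BJ)/def2-SVP in the gas phase. The next single point brings a reaction energy that comes to 6.0 kcal/mol in electronic energy between the separate, relaxed molecules of the two sides at ωB97X-D/6-311+G(d,p)//B3LYP-D3(BJ)/def2-SVP in the gas phase. The remaining one brings a reaction energy that comes to 15.1 kcal/mol in electronic energy between the separate, relaxed molecules of the two sides at ωB97X-D/def2-TZVP//B3LYP-D3(BJ)/def2-SVP in the gas phase.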